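Which bonds have to be made and broken between the labelled atoms in `O=[N+]([O-])c1cccc([C:3]2=[CH:7][CH2:1][S:4][CH:2]=[CH:8]2)c1>>O=[N+]([O-])c1cccc(/[C:3]([CH:7]=[CH2:1])=[CH:8]/[CH:2]=[S:4])c1`, and what stands at those atoms on each side?

The bond to be broken is S4-C1, and no bond forms between atoms that stand apart in the reactant. The step drawn here, read from left to right, is a six-electron ring opening of a 2H-thiopyran, in which the bond from sulfur to the saturated ring carbon breaks, to an open-chain thiocarbonyl compound with a cis middle double bond.

The reactant is a six-membered ring of one sulfur and five carbons, with S4 bonded to C1 and C2, C1 to C7, C7 to C3, C3 to C8 and C8 to C2. Its two ring double bonds are C7-C3 and C8-C2, and C3-C8 is the single bond between them. C1 is a methylene carbon, while C2, C7 and C8 each carry one hydrogen. C3 carries no hydrogen; its substituent is a phenyl ring with a nitro group in the meta position.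

The product is an open chain that runs from C1 through C7, C3, C8 and C2 to S4, with the same nitrophenyl ring as a branch at C3. One end of the chain is the methylene carbon C1, and the other is S4, whose one neighbour is C2. With S4-C1 gone, S4-C2 rises to a double bond, which makes the thiocarbonyl group. C1-C7 rises to a double bond, and C7 and C1 form a vinyl group on C3. C3-C8 rises to a double bond as well. C7-C3 drops to a single bond, and C8-C2 drops to a single bond.

All energies are electronic energies in the gas phase; each reaction energy is taken between the reactant and the product, each at its lowest located minimum; the geometries come from B3LYP-D3(BJ)/def2-SVP and stay the same at both levels. From B3LYP/def2-SVP to B3LYP-D3(BJ)/def2-SVP this step's reaction energy goes from 14.0 kcal/mol to 15.3 kcal/mol; that is a shift of +1.3 kcal/mol. Over 290 counted steps of this class, the same change of level shifts the reaction energy by +2.7 kcal/mol in the median, by +1.4 kcal/mol to +4.0 kcal/mol in eight of ten; among those counted, this step lies under that span. For a further step of this class, the class's rule gives that step's reaction energy at B3LYP-D3(BJ)/def2-SVP as the one at B3LYP/def2-SVP plus 2.7 kcal/mol; 1.3 kcal/mol is the margin, that span's farthest reach from its median; it is the shift's spread that the margin measures: how near either level comes to the true value is another matter. Worked on this step, 14.0 kcal/mol plus 2.7 kcal/mol makes 16.7 kcal/mol, against 15.3 kcal/mol at B3LYP-D3(BJ)/def2-SVP; the difference, 1.4 kcal/mol, is outside the margin.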